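The groups on and next to the reacting atoms can be read straight off the drawing: `C=C[C:5](C(=O)OC)=[N+:9]=[N-:8].N#C[C:6](C#N)=[CH2:7]>>C=C[C@@:5]1(C(=O)OC)[N:9]=[N:8][C:6](C#N)(C#N)[CH2:7]1`. The step drawn here, read from left to right, is a 1,3-dipolar cycloaddition of a diazo compound to an alkene. On the left stand two molecules. One is the diazo compound, whose carbon C5 carries a vinyl group and a methyl ester group and is joined to the central nitrogen N9, with N8 at the end of the chain. N9 has a formal plus charge and N8 a formal minus charge. The other is an alkene with a methylene end, C7, bearing two hydrogens, and a carbon, C6, bearing two cyano groups. On the right stands one molecule, a ring of five atoms that runs C5, N9, N8, C6, C7 and back to C5. Two bonds form between the two molecules of the left side. C5-C7 is the new carbon-carbon bond, joining the diazo carbon to the methylene end. N8-C6 is the new carbon-nitrogen bond, joining the end nitrogen to the carbon with the cyano groups. C5-N9 drops to a single bond, and C7-C6 drops to a single bond. N9 and N8 are joined by a double bond in the ring, and neither has a formal charge on the right. C5 now has four different neighbours, namely N9, C7, the vinyl group and the ester group, and the drawing gives it one definite configuration. C6 has four neighbours as well: N8, C7 and the carbons of its two cyano groups. Electronic energies in the gas phase are used throughout; reaction energies are differences between the separate, relaxed molecules of the two sides; both levels are run on one set of geometries, from B3LYP-D3(BJ)/def2-SVP. For this step the calculation gives a reaction energy of -10.7 kcal/mol at B3LYP-D3(BJ)/def2-SVP and of -18.7 kcal/mol at ωB97M-V/def2-TZVP: a shift of -8.0 kcal/mol. In this class, with 719 steps counted, the median shift is -5.9 kcal/mol, with eight of ten between -7.4 kcal/mol and -4.4 kcal/mol; this step, one of those counted, lies under that span. With a further step of this class in hand, take 5.9 kcal/mol off the value at B3LYP-D3(BJ)/def2-SVP, and the result estimates that step's reaction energy at ωB97M-V/def2-TZVP, with a margin of 1.5 kcal/mol, as far as that span reaches from the median; such a margin covers the move from one level to the other and says nothing of the error left at the second. For this step the rule yields -10.7 kcal/mol less 5.9 kcal/mol, that is -16.6 kcal/mol; the calculation at ωB97M-V/def2-TZVP has -18.7 kcal/mol, a gap of 2.1 kcal/mol, outside the margin.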